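Frontier orbitals come first, and the two molecules need names for that: partner A is `[O-:2][N+:1]#[C:6]c1cccs1`, which bears N1, O2 and C6, and partner B is `O=C1CC[CH:4]=[C:7]1Br`, which bears C4 and C7. Partner A brings the HOMO of partner A at -6.3 eV at B3LYP-D3(BJ)/def2-SVP and the LUMO of partner A at -1.7 eV at B3LYP-D3(BJ)/def2-SVP. Partner B brings the HOMO of partner B at -7.0 eV at B3LYP-D3(BJ)/def2-SVP and the LUMO of partner B at -1.7 eV at B3LYP-D3(BJ)/def2-SVP. Which way will electrons flow between them? Setting each filled orbital against the other molecule's empty one, the gap from the HOMO of partner B to the LUMO of partner A at B3LYP-D3(BJ)/def2-SVP, 5.3 eV, is larger than the gap from the HOMO of partner A to the LUMO of partner B at B3LYP-D3(BJ)/def2-SVP, 4.6 eV.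

Here is the step as drawn: `c1csc([C:6]#[N+:1][O-:2])c1.O=C1CC[CH:4]=[C:7]1Br>>O=C1CC[C@@H:4]2[O:2][N:1]=[C:6](c3cccs3)[C@:7]12Br`. As drawn, from left to right, this step is a 1,3-dipolar cycloaddition of a nitrile oxide to an alkene.

Read the drawing. In partner A, C6 carries the sulfur ring and is triply bonded to N1, and N1 carries O2, which bears the negative charge. In partner B, a five-membered ring ketone, C7 carries the bromine and stands next to the carbonyl carbon, while C4 carries a hydrogen and a ring methylene. Two bonds form, C6-C7 and O2-C4, so a new ring of five atoms closes through O2, N1, C6, C7 and C4, and C7-C4 drops to a single bond and C6-N1 to a double bond.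

Do the two new bonds come in one go, or does one close on its own? In the calculation, along the path the bonds change in one stage, and along the path O2-C4 and C6-C7 change together. How long are they at the saddle point? The optimised structure shows 2.24 Å for C6-C7 and 2.08 Å for O2-C4 at the transition state. Against that stand C6-C7 measuring 1.52 Å at the product end of the path and O2-C4 measuring 1.45 Å.

How far has each come? For that question, bond orders are Wiberg bond orders in the IAO basis and charges are IAO charges, at B3LYP-D3(BJ)/def2-SVP. C6-C7 stands at 28% of its change in bond order at the transition state, and O2-C4 stands at 35% of its change in bond order. The two forming bonds have made 31% of their change in bond order on average, and the saddle point is early. What about the bonds already in the partners? The saddle point carries C6-N1 with a bond order of 2.03 at the transition state and C7-C4 with a bond order of 1.46. Which partner gives electrons there? Partner A has given up 0.03 e of charge at the transition state, and partner B has taken up 0.03 e of charge at the transition state.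

What does it cost to bend each partner into shape? Energies come in here: unless something else is named, barriers are counted from the complex of the two partners and given in electronic energy with zero-point energy, in the gas phase, at ωB97M-V/def2-TZVP//B3LYP-D3(BJ)/def2-SVP. The electronic distortion energy of partner B at B3LYP-D3(BJ)/def2-SVP in the gas phase, 7.2 kcal/mol, is smaller than that of partner A, 21.8 kcal/mol. How do those costs stack against what the partners win back? The 21.8 kcal/mol of electronic energy to distort partner A, the 7.2 kcal/mol of electronic energy to distort partner B and the electronic interaction energy of -23.2 kcal/mol between them add up to the barrier of 5.8 kcal/mol in electronic energy above the separated molecules at B3LYP-D3(BJ)/def2-SVP in the gas phase.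

And how high is the step itself? The calculation gives a barrier of 18.0 kcal/mol at ωB97M-V/def2-TZVP//B3LYP-D3(BJ)/def2-SVP in the gas phase, in electronic energy with zero-point energy, above the complex of the two partners. Where does it end? The step closes with a -35.7 kcal/mol reaction energy at ωB97M-V/def2-TZVP//B3LYP-D3(BJ)/def2-SVP in the gas phase, in electronic energy with zero-point energy, between the minima at the two ends of the path.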